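Notes on this step. Start at the reactant end, with the two molecules as drawn: `N#Cc1ccc([N:4]=[N+:2]=[N-:3])cc1.c1coc([C:1]#[CH:9])n1>>N#Cc1ccc(-[n:4]2[n:2][n:3][cH:9][c:1]2-c2ncco2)cc1`. The left-hand molecule is an azide on a benzene ring, and that ring also carries a cyano group. N4 is the azide nitrogen attached to the benzene ring, N2 is the central nitrogen with the formal plus charge, and N3 is the terminal nitrogen with the formal minus charge. The second molecule is a terminal alkyne: C1-C9 is the triple bond, and C9 carries the hydrogen. The other substituent of the alkyne is a five-membered ring with one oxygen and one nitrogen in it. That ring hangs on C1.

On the right of the arrow, both ends of the azide are bonded to the alkyne carbons. Two bonds form: N4-C1 and N3-C9. The new ring in the drawn product is five-membered, with three nitrogens and two carbons, and it carries the benzene ring and the oxygen-containing ring on neighbouring atoms. N2 sits between N4 and N3 in the new ring, and C9 sits between N3 and C1.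

The step drawn here, read from left to right, is a 1,3-dipolar cycloaddition of an azide to an alkyne.

Conventions, for later me: here the level is B3LYP-D3(BJ)/def2-SVP in the gas phase, energies are told in electronic energy and a barrier is measured from the complex of the two partners, save where something else is named. And bond orders are Wiberg bond orders in the IAO basis.

For the atom pairs N4 with C1 and N3 with C9, once 3% of the stretch of the path in which the bonds change lies behind, the electronic energy at B3LYP-D3(BJ)/def2-SVP in the gas phase has come to 14.8 kcal/mol above the complex of the two partners; N4-C1 measures 2.51 Å (bond order 0.06), N3-C9 measures 2.42 Å (0.09).

Where does the transition state lie? The transition state comes at 28% of the stretch of the path in which the bonds change.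

Is this transition state early or late? Early or late is judged here by the bond orders: on average the two forming bonds have come 22% of their way at the transition state (early under 40%, late over 60%), which makes it early; the place on the way, in per cent of the stretch, is a second measure.

How high does the path go? The calculation gives a barrier of 21.1 kcal/mol in electronic energy above the complex of the two partners at B3LYP-D3(BJ)/def2-SVP in the gas phase. Next to it stands a barrier of 25.3 kcal/mol in electronic energy above the complex of the two partners at ωB97M-V/def2-TZVP//B3LYP-D3(BJ)/def2-SVP in the gas phase.

The path runs in one stage.

Back at N4-C1 and N3-C9, once 75% of the stretch of the path in which the bonds change lies behind, the electronic energy at B3LYP-D3(BJ)/def2-SVP in the gas phase has come to 17.3 kcal/mol below the complex of the two partners; N4-C1 measures 1.82 Å (bond order 0.81), N3-C9 measures 1.43 Å (1.16). Note that the point at 75% of that stretch is not the path's end: its energy stands 43.9 kcal/mol above the minimum at the product end of the path. The step as a whole has a reaction energy that comes to -61.2 kcal/mol in electronic energy between the minima at the two ends of the path at B3LYP-D3(BJ)/def2-SVP in the gas phase.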